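I read the drawing before anything else: `COCN1[CH2:9][CH:8]=[CH:7][CH2:1]1>>COCn1[cH:9][cH:8][cH:7][cH:1]1.[H][H]`. The ring has five atoms: the nitrogen, C9, C8, C7 and C1. The nitrogen carries the methoxymethyl group. C9 and C1 are the two ring carbons bonded to that nitrogen, and each is a methylene carbon. C9 holds H9. C1 holds H1. C8 and C7 lie between them, joined by the ring's double bond.

Now I count the changes. One bond forms: H9-H1. Two bonds break: H9-C9 and C1-H1. In the drawn product, C9-C8 and C7-C1 gain double-bond character, and C8-C7 drops to a single bond.

The step drawn here, read from left to right, is a loss of dihydrogen from a five-membered ring (a 1,4-elimination across the ring).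

Next I pin down the structures behind the energies. The saddle point and the minima on both sides were optimised at B3LYP-D3(BJ)/def2-SVP. Every other level here is a single point on those structures. So I have two open questions. How far does the barrier differ from level to level? How far does the reaction energy differ?

I need one convention before any number: energies are given in electronic energy at B3LYP-D3(BJ)/def2-SVP in the gas phase, unless something else is named, and a barrier is counted from the reactant at its lowest located minimum.

I take the shifts one level at a time, beginning with a change of functional and basis set together. Going from B3LYP-D3(BJ)/def2-SVP to B3LYP/6-31G(d)//B3LYP-D3(BJ)/def2-SVP, in electronic energy in the gas phase, raises the barrier, counted from the reactant at its lowest located minimum, by 4.7 kcal/mol. I keep that functional name and take another basis set. Going from B3LYP-D3(BJ)/def2-SVP to B3LYP/def2-SVP//B3LYP-D3(BJ)/def2-SVP, in electronic energy in the gas phase, raises the barrier, counted from the reactant at its lowest located minimum, by 1.9 kcal/mol. Now I turn to a different functional name. Going from B3LYP-D3(BJ)/def2-SVP to M06-2X/def2-TZVP//B3LYP-D3(BJ)/def2-SVP, in electronic energy in the gas phase, raises the barrier, counted from the reactant at its lowest located minimum, by 2.7 kcal/mol. One level remains. Going from B3LYP-D3(BJ)/def2-SVP to ωB97M-V/def2-TZVP//B3LYP-D3(BJ)/def2-SVP, in electronic energy in the gas phase, raises the barrier, counted from the reactant at its lowest located minimum, by 2.0 kcal/mol.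

Now the barriers themselves, in the same order. The calculation starts from a barrier in electronic energy above the reactant at its lowest located minimum at B3LYP-D3(BJ)/def2-SVP in the gas phase that comes to 47.8 kcal/mol. The first single point has a barrier in electronic energy above the reactant at its lowest located minimum at B3LYP/6-31G(d)//B3LYP-D3(BJ)/def2-SVP in the gas phase that comes to 52.5 kcal/mol. The second has a barrier in electronic energy above the reactant at its lowest located minimum at B3LYP/def2-SVP//B3LYP-D3(BJ)/def2-SVP in the gas phase that comes to 49.7 kcal/mol. The third brings a barrier in electronic energy above the reactant at its lowest located minimum at M06-2X/def2-TZVP//B3LYP-D3(BJ)/def2-SVP in the gas phase that comes to 50.5 kcal/mol. The fourth brings a barrier in electronic energy above the reactant at its lowest located minimum at ωB97M-V/def2-TZVP//B3LYP-D3(BJ)/def2-SVP in the gas phase that comes to 49.8 kcal/mol.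

That leaves the two sides of the step, the ring and its dihydrogen against the starting ring. The computed starting value is a reaction energy in electronic energy between the separate, relaxed molecules of the two sides at B3LYP-D3(BJ)/def2-SVP in the gas phase that comes to 5.3 kcal/mol. Beside it I set a reaction energy in electronic energy between the separate, relaxed molecules of the two sides at B3LYP/6-31G(d)//B3LYP-D3(BJ)/def2-SVP in the gas phase that comes to 6.3 kcal/mol. Then I have a reaction energy in electronic energy between the separate, relaxed molecules of the two sides at B3LYP/def2-SVP//B3LYP-D3(BJ)/def2-SVP in the gas phase that comes to 4.4 kcal/mol. Next stands a reaction energy in electronic energy between the separate, relaxed molecules of the two sides at M06-2X/def2-TZVP//B3LYP-D3(BJ)/def2-SVP in the gas phase that comes to 4.2 kcal/mol. The final entry is a reaction energy in electronic energy between the separate, relaxed molecules of the two sides at ωB97M-V/def2-TZVP//B3LYP-D3(BJ)/def2-SVP in the gas phase that comes to 6.5 kcal/mol.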